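The bonds to break in `COc1ccc([N:4]2[CH2:1][C:9](C)(C)[C:8]2=O)cc1>>COc1ccc([N:4]=[C:8]=O)cc1.C[C:9](C)=[CH2:1]` are C9-C8 and C1-N4. As drawn, from left to right, this step is a [2+2] cycloreversion of a beta-lactam to an alkene and an isocyanate. No bond has to be made between atoms that start out apart: C9 and C1 are already neighbours, and so are N4 and C8. The reactant `COc1ccc([N:4]2[CH2:1][C:9](C)(C)[C:8]2=O)cc1` is a single four-membered ring with a carbonyl group in it, and the ring atoms are one nitrogen and three carbons. Going through them for later: N4 is the amide nitrogen, bonded to the carbonyl carbon C8 and to the methylene carbon C1, and its third substituent is a para-methoxyphenyl group. C8 bears the carbonyl oxygen and is bonded to C9. C9 is a quaternary carbon carrying two methyl groups, and it is bonded to C1, which carries two hydrogens. Of the two bonds to cut, C9-C8 joins two carbons and C1-N4 joins a carbon to the nitrogen. Cutting them leaves two separate molecules, one built on N4 and C8, the other on C9 and C1. In `COc1ccc([N:4]=[C:8]=O)cc1`, N4-C8 rises to a double bond: C8 now bears two double bonds, one to N4 and one to oxygen, and N4 bears the aryl group as its one substituent. In `[CH2:1]=[C:9](C)C`, C9-C1 rises to a double bond, with two methyl groups on C9 and a terminal methylene end at C1.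

Gas phase, electronic energies, barriers from the reactant at its lowest located minimum; the geometries come from B3LYP-D3(BJ)/def2-SVP. 55.3 kcal/mol at B3LYP-D3(BJ)/def2-SVP, 51.8 kcal/mol at B3LYP-D3(BJ)/def2-TZVP: this step's barrier moves by -3.5 kcal/mol between the two. That move has a median of -4.9 kcal/mol in its class (46 steps computed alike) and runs from -5.3 kcal/mol to -4.2 kcal/mol in eight of ten: this step lies over the upper end of that span. On a next step computed alike the B3LYP-D3(BJ)/def2-SVP barrier and the class's median together estimate the barrier that B3LYP-D3(BJ)/def2-TZVP would give, allowance 0.7 kcal/mol: in eight of ten cases or more a counted step stayed within the allowance. Before anything is added, this step's two barriers stand 3.5 kcal/mol apart; the sum with the median is 50.4 kcal/mol, 1.4 kcal/mol the distance left: outside the allowance. This step is not among the 46 steps counted.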